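Only the drawing of the step lay before the forecaster, `COC(=C\F)/[CH:3]=[CH:9]\[CH:5]=[CH:1]/[CH3:4]>>CO/C(=C\F)[CH2:3]/[CH:9]=[CH:5]\[CH:1]=[CH2:4]`, together with the bonds that change, the level and the medium; no number of any calculation was in view. The drawing gives the cast. H4 sits on the methyl carbon C4, at one end of an open chain that runs through C1, C5 and C9 to C3. C1 and C5 are joined by a double bond, and so are C9 and C3. C3 carries a further alkene carbon, which bears a methoxy group and is doubly bonded to a carbon with one fluorine. As drawn, H4-C4 breaks and H4-C3 forms. C4-C1 rises to a double bond, C1-C5 drops to a single bond, C5-C9 rises to a double bond and C9-C3 drops to a single bond. C3 ends up as a saturated carbon between the alkene with the methoxy group and the remaining pair of double bonds.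

As drawn, from left to right, this step is a [1,5]-sigmatropic hydrogen shift.

From these structures alone, the forecaster pictured the chain coiled so that H4 could bridge C4 and C3. It reasoned that the hydrogen would move in one concerted event while the two double bonds shifted by one position. The forecaster thought that the main cost would be stretching a carbon-hydrogen bond before the new one was well formed. It reasoned that the reactant would be stabilized as a conjugated triene, with further help from the methoxy group. The forecaster expected some of this conjugation to be lost in the product, where saturated C3 would separate the alkene bearing the methoxy group from the remaining diene. Part of that loss should be felt already at the transition state, with C3 starting to pyramidalize. The forecaster concluded that the barrier should sit somewhat above the value for plain pentadiene. The forecaster reasoned that this bias would push the transition state slightly toward product. H4-C3 should then be a little shorter than H4-C4, and both should stay close to the usual lengths for a bridging hydrogen. The forecaster judged that the transition state would be central overall, with the hydrogen roughly midway between the two carbons.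

Optimisation locates a saddle point with a single imaginary frequency of 1557i cm-1, and the path has a single stage. Next comes the height of that saddle point. Unless something else is named, an energy here is an electronic energy at B3LYP-D3(BJ)/def2-TZVP on geometries from B3LYP-D3(BJ)/def2-SVP in the gas phase, and a barrier is counted from the reactant at its lowest located minimum. For this step the calculation gives a barrier in electronic energy above the reactant at its lowest located minimum at B3LYP-D3(BJ)/def2-TZVP//B3LYP-D3(BJ)/def2-SVP in the gas phase that comes to 39.9 kcal/mol. The blind forecast of 37.0 kcal/mol for the barrier in electronic energy above the reactant at its lowest located minimum at B3LYP-D3(BJ)/def2-TZVP//B3LYP-D3(BJ)/def2-SVP in the gas phase lies 2.9 kcal/mol under the calculated value. The step as a whole comes with a reaction energy of 4.2 kcal/mol in electronic energy between the separate, relaxed molecules of the two sides at B3LYP-D3(BJ)/def2-TZVP//B3LYP-D3(BJ)/def2-SVP in the gas phase.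

Now the geometry of the transfer. The bond to be broken enters as H4-C4 at 1.10 Å at the reactant end of the path. The optimised structure has H4-C4 at 1.43 Å at the transition state. The forecast of 1.45 Å for H4-C4 is 0.02 Å longer than the calculated value and counts as a hit. On the receiving side the saddle point has H4-C3 at 1.45 Å. The forecast of 1.42 Å for H4-C3 is 0.03 Å shorter than the calculated value and counts as a hit. The finished bond stands as H4-C3 at 1.10 Å at the product end of the path.

The charges are IAO charges and the bond orders are of Wiberg's kind, in the IAO basis, at B3LYP-D3(BJ)/def2-SVP. The hydrogen in transit shows a charge of 0.14 e on H4 at the reactant end of the path and a charge of 0.14 e on H4 at the transition state. At the carbon giving up the hydrogen, the calculation has a charge of -0.39 e on C4 at the reactant end of the path beside a charge of -0.34 e on C4 at the transition state. At the carbon receiving it stand a charge of -0.15 e on C3 at the reactant end of the path and a charge of -0.21 e on C3 at the transition state.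

The saddle point has H4-C4 with a bond order of 0.47 and H4-C3 with a bond order of 0.44. Within the chain, the computed structure carries C4-C1 with a bond order of 1.41 and C1-C5 with a bond order of 1.42. Next along the chain come C5-C9 with a bond order of 1.50 and C9-C3 with a bond order of 1.31.

How far has each bond come? H4-C4 has made 51% of its change in bond order, and H4-C3 has made 47% of its change in bond order. Of the stretching of the two forming and breaking bonds in the imaginary mode, H4-C4 makes up 49%. On average the two forming and breaking bonds stand at 49% of their change in bond order at the transition state. The blind forecast that the transition state would be central holds: this is a central transition state.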